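Around the reacting atoms sit a dimethylsilyl group, a methylene carbon and a para-bromophenyl ring: `C[SiH:5](C)[CH2:6][C:9](c1ccc(Br)cc1)=[O:1]>>C[SiH:5](C)[O:1][C:9](c1ccc(Br)cc1)=[CH2:6]`. The step drawn here, read from left to right, is a 1,3-shift of a silyl group from carbon to oxygen. On the left is a ketone. Si5 carries two methyl groups and one hydrogen, and its fourth bond goes to the methylene carbon C6. C6 has two hydrogens and is bonded to the carbonyl carbon C9. C9 holds O1 by a double bond and also bears the aryl ring, whose bromine stands para to the point of attachment. On the right is a silyl enol ether, with O1 as the bridge between Si5 and C9 and with C6 as a terminal methylene. Both molecules have the same atoms, so the two are isomers. The drawing has no formal charge on either side. On the product side Si5-O1 is the new bond, and Si5-C6 is gone. C6-C9 rises to a double bond, and C9-O1 drops to a single bond. O1 has C9 as its one partner on the left and gains Si5 as a second partner on the right. The energies are electronic, in the gas phase; the geometries come from B3LYP-D3(BJ)/def2-SVP and stay the same at both levels; each reaction energy is taken between the reactant and the product, each at its lowest located minimum. The reaction energy of this step is -11.6 kcal/mol at M06-2X/def2-TZVP, -8.5 kcal/mol at ωB97M-V/def2-TZVP; the shift is +3.1 kcal/mol. For this class (203 counted steps), the same change of level shifts the reaction energy by +2.9 kcal/mol in the median, by +2.5 kcal/mol to +3.4 kcal/mol in eight of ten; this step, one of those counted, lies inside that span. Given a further step of the class, its reaction energy at M06-2X/def2-TZVP plus 2.9 kcal/mol stands for the one at ωB97M-V/def2-TZVP, usually to within 0.5 kcal/mol (how far that span reaches from its median); the margin is on the shift between the two levels alone, not on how accurate either level is. For this step the rule yields -11.6 kcal/mol plus 2.9 kcal/mol, that is -8.7 kcal/mol; the calculation at ωB97M-V/def2-TZVP has -8.5 kcal/mol, 0.2 kcal/mol away, inside the margin.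

How often such an estimate holds was counted on some computed cases of the class; for further cases it may hold less often.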